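Question: how does the five-membered unsaturated lactam `O=C1C=CCN1` contract to the aziridine bearing a ketene unit, `O=C=C[C@H]1CN1`, and where along the path do the bonds change?

Start with the groups around the reacting atoms, as drawn in `C1[CH:8]=[CH:7][C:3](=[O:5])[NH:2]1>>C1[C@H:8]([CH:7]=[C:3]=[O:5])[NH:2]1`. N2 carries one hydrogen and sits between the carbonyl carbon C3 and a ring methylene group. C3 bears the oxygen O5 and is joined to C7. C7 and C8 are the two alkene carbons, and C8 is bonded to the same methylene group that N2 holds. In the product N2, C8 and that methylene group make up a three-membered ring, and C8 carries the chain of C7, C3 and O5. So N2-C8 forms and C3-N2 breaks. The alkene bond C8-C7 drops to a single bond, and C3-C7 rises to a double bond. The four atoms N2, C3, C7 and C8 form the ring of the transition state.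

What would one expect from the structures alone? The forecaster reasoned that the lactam is stabilised by delocalisation of the nitrogen lone pair into the carbonyl group and by conjugation with the alkene. It reasoned that the product gives this up for a small ring and a reactive ketene, so the product should lie high above the reactant. The forecaster inferred that the transition state would therefore be late. It expected the stretching of the amide bond to fill the opening part of the path, and it expected the nitrogen to reach C8 only afterwards. The forecaster concluded that the path would run in two stages, a breaking stage and then a closing stage. It also expected a high barrier for such a shift of nitrogen.

Now the path itself, from the reactant end. Two conventions are needed. For the energies, the level is B3LYP-D3(BJ)/def2-SVP in the gas phase and the energies are given in electronic energy, unless something else is named; a barrier is counted from the minimum at the reactant end of the path. For the bonds, bond orders are Wiberg bond orders in the IAO basis. The thing to look at near the start of the stretch is how N2 stands toward its old partner C3 and its new partner C8: at 1% of the stretch of the path in which the bonds change the electronic energy at B3LYP-D3(BJ)/def2-SVP in the gas phase is 18.7 kcal/mol above the minimum at the reactant end of the path, with N2-C8 at 2.35 Å (bond order 0.03), C3-N2 at 1.44 Å (1.03).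

Next comes the top of the path. Here the calculation gives a barrier of 83.1 kcal/mol in electronic energy above the minimum at the reactant end of the path at B3LYP-D3(BJ)/def2-SVP in the gas phase. On the same geometries the calculation gives a barrier of 82.8 kcal/mol in electronic energy above the minimum at the reactant end of the path at ωB97M-V/def2-TZVP//B3LYP-D3(BJ)/def2-SVP in the gas phase. On the height, the blind forecast of 62.0 kcal/mol for the barrier in electronic energy above the minimum at the reactant end of the path at B3LYP-D3(BJ)/def2-SVP in the gas phase came out 21.1 kcal/mol too low.

Where does this summit lie among the bond changes? On that point, the blind forecast that the transition state would be late does not hold: judged by how far the bond changes have come, the transition state is central.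

Do the two bonds at nitrogen change one after the other? On the sequence, the forecast that C3-N2 would change before N2-C8 along the path stays open: the calculation does not settle it. On the form of the path, the forecast that the path would run in two stages does not hold: along the path the bonds change in one stage.

What remains is the product end, where the same two distances at N2 are the thing to inspect, along with the energy that the aziridine ketene keeps: at 99% of the stretch of the path in which the bonds change the electronic energy at B3LYP-D3(BJ)/def2-SVP in the gas phase is 57.9 kcal/mol above the minimum at the reactant end of the path, with N2-C8 at 1.47 Å (bond order 0.95), C3-N2 at 2.26 Å (0.10).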